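I read the drawing before anything else: `C[C:1](=O)[O:4]/[C:5](C)=[CH:2]\[C:7](c1cc(F)cc(F)c1)=[O:6]>>C[C:1](=O)[O:6]/[C:7](c1cc(F)cc(F)c1)=[CH:2]\[C:5](C)=[O:4]`. On the left, the acetyl carbon C1 is bonded to O4. O4 sits on C5, and C5 carries a methyl group and a double bond to C2. C2 bears one hydrogen and is bonded to C7. C7 carries the difluorophenyl ring and the carbonyl oxygen O6. On the right, C1 sits on O6, and C5 is now the carbonyl carbon with its methyl group. One bond forms and one breaks: O6-C1 forms, O4-C1 breaks. Around them, C7-C2 rises to a double bond and C5-O4 rises to a double bond. O6-C7 drops to a single bond, and C2-C5 drops to a single bond. The step drawn here, read from left to right, is a 1,5-shift of an acyl group between the two oxygens of an enol ester of a 1,3-dicarbonyl compound.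

That settles the structures. Now the energies. The saddle point and the minima on both sides were optimised at B3LYP-D3(BJ)/def2-SVP. Every other level here is a single point on those structures. I have three questions. How high is the barrier? How far does the number differ from level to level? What lies between the two sides in energy? The level is B3LYP-D3(BJ)/def2-SVP in the gas phase and the energies are given in electronic energy, unless something else is named; a barrier is counted from the reactant at its lowest located minimum.

I start with the geometry's own level, where the calculation finds a barrier in electronic energy above the reactant at its lowest located minimum at B3LYP-D3(BJ)/def2-SVP in the gas phase that comes to 12.2 kcal/mol. Now I take the first single-point level, and there I write down a barrier in electronic energy above the reactant at its lowest located minimum at ωB97M-V/def2-TZVP//B3LYP-D3(BJ)/def2-SVP in the gas phase that comes to 13.9 kcal/mol. The second one brings a barrier in electronic energy above the reactant at its lowest located minimum at ωB97X-D/def2-SVP//B3LYP-D3(BJ)/def2-SVP in the gas phase that comes to 14.9 kcal/mol.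

Now the two sides of the step. I begin with a reaction energy of 0.4 kcal/mol in electronic energy between the separate, relaxed molecules of the two sides at B3LYP-D3(BJ)/def2-SVP in the gas phase. Next I note a reaction energy of 0.4 kcal/mol in electronic energy between the separate, relaxed molecules of the two sides at ωB97M-V/def2-TZVP//B3LYP-D3(BJ)/def2-SVP in the gas phase. Then comes a reaction energy of 0.8 kcal/mol in electronic energy between the separate, relaxed molecules of the two sides at ωB97X-D/def2-SVP//B3LYP-D3(BJ)/def2-SVP in the gas phase.

That leaves the gap between levels for the barrier, which I take in the same order. In electronic energy in the gas phase, the change from B3LYP-D3(BJ)/def2-SVP to ωB97M-V/def2-TZVP//B3LYP-D3(BJ)/def2-SVP raises the barrier, counted from the reactant at its lowest located minimum, by 1.7 kcal/mol. I do the same for the remaining level: in electronic energy in the gas phase, the change from B3LYP-D3(BJ)/def2-SVP to ωB97X-D/def2-SVP//B3LYP-D3(BJ)/def2-SVP raises the barrier, counted from the reactant at its lowest located minimum, by 2.7 kcal/mol.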